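`COC(=O)C[C@@:1]1([Br:2])[N:7]=[N:3]1`

Bromine, Br2, and a methylene group that carries a methyl ester group sit on the reacting carbon C1 in the step `COC(=O)C[C@@:1]1([Br:2])[N:7]=[N:3]1>>COC(=O)C[C:1][Br:2].[N:7]#[N:3]`. As drawn, from left to right, this step is a loss of dinitrogen from a diazirine to a carbene. The reactant `COC(=O)C[C:1]1([Br:2])[N:7]=[N:3]1` holds a three-membered ring of one carbon and two nitrogen atoms, and a double bond joins the two nitrogen atoms. C1 is the ring carbon, bonded to N3, N7, Br2 and the methylene carbon, and it bears no hydrogen. N3 and N7 have no neighbours outside the ring. Two bonds break, C1-N7 and C1-N3, and no bond forms between atoms that were apart in the reactant. The two nitrogen atoms leave as dinitrogen, `[N:7]#[N:3]`, in which N7-N3 is drawn as a triple bond. The other product, `COC(=O)C[C:1][Br:2]`, is the carbene, and its C1 has two bonded neighbours, Br2 and the methylene carbon. All energies are electronic energies in the gas phase; a reaction energy is the difference between the separate, relaxed molecules of the two sides; only the level of the energy changes: the geometries are those of B3LYP-D3(BJ)/def2-SVP. This step's reaction energy reads 15.3 kcal/mol at B3LYP-D3(BJ)/def2-SVP and 9.7 kcal/mol at ωB97M-V/def2-TZVP; that is a shift of -5.6 kcal/mol. Over 107 counted steps of this class, the shift has a median of -6.2 kcal/mol, eight of ten from -6.8 kcal/mol to -5.3 kcal/mol; this step is among those counted and lies inside that span. On a further step of the class, take 6.2 kcal/mol off its reaction energy at B3LYP-D3(BJ)/def2-SVP to estimate the one at ωB97M-V/def2-TZVP, allowing 0.9 kcal/mol, that span's farthest reach from its median; that margin is on the change of level alone. Applied to this step, the rule turns 15.3 kcal/mol into 9.1 kcal/mol (less 6.2 kcal/mol); the value computed at ωB97M-V/def2-TZVP is 9.7 kcal/mol, 0.6 kcal/mol away, inside the margin.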